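Begin at the reactant end of the path, before any bond has started to change, and take the whole step as drawn: `CC[C:9](=[O:2])/[CH:5]=[C:1](/C)[O:3][C:6](=O)c1cc(F)cc(F)c1>>CC/[C:9]([O:2][C:6](=O)c1cc(F)cc(F)c1)=[CH:5]/[C:1](C)=[O:3]`

As drawn, from left to right, this step is a 1,5-shift of an acyl group between the two oxygens of an enol ester of a 1,3-dicarbonyl compound.

What do you have on the left? Read the chain from its ethyl end. C9 carries the ethyl group and is doubly bonded to O2, so that end of the molecule is a ketone. C9 is joined to C5, a carbon that bears one hydrogen, and C5 is doubly bonded to C1. C1 carries a methyl group and is singly bonded to O3. Then comes the acyl group: O3 is bonded to C6, and C6 has a doubly bonded oxygen of its own and a benzene ring. That ring holds two fluorine atoms, both meta to the ring carbon attached to C6.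

Where are the two oxygens that matter? Walk from O3 to O2 along the chain and you pass C1, C5 and C9. The oxygen on C6 is a spectator in the bond list, and so is the fluorinated ring.

So which bonds change? Between the oxygens, one bond forms and one breaks. O2-C6 is the new bond, and O3-C6 is lost. C6 thus changes partners, from one oxygen to the other.

What must the chain do in the same step? Follow it from O3. C1-O3 rises to a double bond, and C5-C1 drops to a single bond. C9-C5 rises to a double bond, and O2-C9 drops to a single bond. Every one of these bonds lies in the stretch you have just walked.

What stands on the right, then? C1, with its methyl group, is the ketone carbon, doubly bonded to O3. C9 keeps its ethyl group and holds O2 as an ester oxygen, and O2 carries the acyl group with its fluorinated ring. C5 keeps its one hydrogen and is doubly bonded to C9. You can see that the two ends of the chain are different as drawn: the ketone of the reactant bears an ethyl group, and the ketone of the product bears a methyl group.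

Counted from the minimum at the reactant end of the path, the energies are electronic, at B3LYP-D3(BJ)/def2-SVP in the gas phase; how far a bond has come is measured by the share made of its change in Wiberg bond order from end to end of the path. This step's barrier is 14.9 kcal/mol and its reaction energy +0.6 kcal/mol. At the saddle point O2-C6 measures 1.69 Å (bond order 0.52) and O3-C6 measures 1.69 Å (bond order 0.52). On the mean the two forming and breaking bonds have come 50% of their way at the saddle point; the 73 steps of its class computed alike show a median of 50%, eight of ten between 49% and 51%: this step lies at that median. Halved at the median of their reaction energies, +0.3 kcal/mol, these steps show a median of 50% at the saddle points of the half with the lower reaction energies and of 51% in the other half: within a point of each other: in this class the two halves do not part; this step is of the half with the higher reaction energies. From class to class: of the 87 classes computed alike, the third whose median reaction energies are the most downhill (-107.9 kcal/mol to -31.5 kcal/mol) has its classes' saddle points at a median of 27%, the middle third 39%, the third at the uphill end (-9.5 kcal/mol to +39.7 kcal/mol) 51%; this step's class, at +0.3 kcal/mol, is of the last third; for related steps textbooks know this direction, the more downhill the earlier the saddle point, as the Hammond postulate. Eight of ten or more of the steps of this step's class keep within one point of its median; allow for as much on a next step of the class.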